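Student: What happens to the bonds in `C[C@@:4]1([CH:9]=O)C[C@H:3]1N>>C[C:4]1=[C:3](N)C1.O=[CH2:9]`, and how much does the barrier of this step depend on the kind of calculation?

Tutor: C9-H3 has to form, and C3-H3 and C4-C9 have to break. The class of this step gathers steps that start from one molecule, drawn from two public data sets and recomputed alike, in each of which, as here, a carbon-hydrogen bond forms, a carbon-carbon bond breaks, a carbon-hydrogen bond breaks and a carbon-carbon single bond becomes a double bond. The class takes in which changing bonds share an atom and leaves out all else in a structure; in size the members go up to 10 non-hydrogen atoms. Now take the reactant as drawn. `C[C@@:4]1([CH:9]=O)C[C@H:3]1N` is a cyclopropane, and its three ring atoms are C3, C4 and an unlabelled methylene carbon. C3 and C4 are neighbours in that ring, and the drawing gives each of them a defined configuration. C4 is a quaternary carbon: outside the ring it carries a methyl group and the formyl group, whose carbon is C9, with the oxygen and a hydrogen of its own. C3 carries the amino group and H3. The reacting atoms C3, C4, C9 and H3 form a ring of four atoms at the saddle point. C4-C3 rises to a double bond, and this double bond is what is new in `C[C:4]1=[C:3](N)C1`, a cyclopropene with the methyl group on C4 and the amino group on C3. C9 departs as formaldehyde, `C=O`, now bearing H3 beside its own hydrogen and its oxygen. On geometries from B3LYP-D3(BJ)/def2-SVP throughout: electronic energies in the gas phase, with barriers from the minimum at the reactant end of the path. +4.4 kcal/mol: by so much this step's barrier moves from B3LYP-D3(BJ)/def2-SVP, 73.7 kcal/mol, to ωB97M-V/def2-TZVP, 78.1 kcal/mol. Its class, 309 steps computed alike, has a median of +2.7 kcal/mol for that change, with eight of ten from +0.1 kcal/mol to +5.4 kcal/mol: this step lies inside that span. For a next step of this class computed alike, add the class's median to its barrier at B3LYP-D3(BJ)/def2-SVP and allow 2.7 kcal/mol either way for the barrier at ωB97M-V/def2-TZVP: the sum lay that near in eight of ten or more of the steps counted. Left as it stands, this step's 73.7 kcal/mol at B3LYP-D3(BJ)/def2-SVP lies 4.4 kcal/mol from its barrier at ωB97M-V/def2-TZVP; adding the median gives 76.4 kcal/mol and leaves 1.7 kcal/mol: within the allowance. This step is itself among the 309 steps counted.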